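The forecaster saw no number of the calculation. What it could see were the drawn step, `CC(C)/[CH:2]=[S+:4]/[O-:1].Brc1ccc([CH:6]=[CH2:8])cc1>>CC(C)[C@@H:2]1[S:4][O:1][C@@H:6](c2ccc(Br)cc2)[CH2:8]1`, the bonds that change, the level and the medium. The step drawn here, read from left to right, is a 1,3-dipolar cycloaddition of a sulfine (a thiocarbonyl oxide) to an alkene. Partner A is `CC(C)/[CH:2]=[S+:4]/[O-:1]`, which bears O1, C2 and S4, and partner B is `[CH2:8]=[CH:6]c1ccc(Br)cc1`, which bears C6 and C8. Read off the drawing, C2 carries the isopropyl group and a double bond to S4, and S4 carries O1. C6 carries the bromophenyl ring and a double bond to the terminal methylene carbon C8. The bonds C2-C8 and O1-C6 form, C2-S4 and C8-C6 each drop to a single bond, and a five-membered ring of C2, S4, O1, C6 and C8 closes.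

The forecaster reasoned that the positively polarised sulfur would make C2 the electrophilic end of the dipole, with O1 as the nucleophilic end. It reasoned that the terminal C8 would be the nucleophilic alkene carbon, since the aryl ring should stabilise positive charge on the benzylic C6. The forecaster concluded that C2 should pair with C8 and that this bond should lead, while the oxygen should swing in and close on C6 behind it. It expected a distance for each forming bond, with C2-C8 the shorter and O1-C6 the longer. The forecaster judged the sulfine a reactive dipole and the alkene a moderately good partner, and it inferred a barrier for the step from those two judgements. The forecaster argued that the step should release much energy, since two sigma bonds would form at the cost of two weak pi interactions. It concluded that the transition state should lie on the early side.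

The calculation locates an exo transition state, and there the reacting atoms form a ring of five atoms. The new carbon-carbon bond shows a C2-C8 distance of 1.53 Å at the product end of the path and a C2-C8 distance of 2.09 Å at the transition state. The forecast of 2.22 Å for C2-C8 came out 0.13 Å too long, which counts as a hit. The carbon-oxygen bond that closes the ring shows an O1-C6 distance of 1.42 Å at the product end of the path and an O1-C6 distance of 2.41 Å at the transition state. The forecast of 2.55 Å for O1-C6 came out 0.14 Å too long, which counts as a hit.

How far have the bonds come? Bond orders are Wiberg bond orders in the IAO basis and charges are IAO charges, at B3LYP-D3(BJ)/def2-SVP. The two forming bonds carry a bond order of 0.46 for C2-C8 at the transition state and a bond order of 0.22 for O1-C6. Inside the partners stand a bond order of 1.26 for C2-S4, a bond order of 1.47 for C8-C6 and a bond order of 1.17 for S4-O1. In terms of progress, C2-C8 has made 46% of its change in bond order, and O1-C6 has made 23% of its change in bond order. On average the two forming bonds stand at 35% of their change in bond order. The blind forecast that the transition state would be early holds: the saddle point is early. On the course of the bonds, along the path O1-C6 lags behind C2-C8, and along the path the bonds change in one stage.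

From here on, unless something else is named, an energy here is an electronic energy at ωB97M-V/def2-TZVP on geometries from B3LYP-D3(BJ)/def2-SVP in the gas phase, and a barrier is counted from the separated molecules. Among the frontier orbitals, partner B offers the HOMO of partner B at -6.3 eV at B3LYP-D3(BJ)/def2-SVP, and partner A offers the LUMO of partner A at -1.9 eV at B3LYP-D3(BJ)/def2-SVP. The gap from the HOMO of partner B to the LUMO of partner A at B3LYP-D3(BJ)/def2-SVP, 4.4 eV, is smaller than the gap from the HOMO of partner A to the LUMO of partner B at B3LYP-D3(BJ)/def2-SVP, 5.2 eV. Between the partners, partner B has given up 0.09 e of charge at the transition state, and partner A has taken up 0.09 e of charge at the transition state. The computed charges on the reacting atoms include a charge of -0.37 e on C2 at the reactant end of the path and a charge of -0.26 e on C2 at the transition state. The oxygen carries a charge of -0.81 e on O1 at the reactant end of the path and a charge of -0.74 e on O1 at the transition state.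

For the whole step the calculation has a reaction energy in electronic energy between the separate, relaxed molecules of the two sides at ωB97M-V/def2-TZVP//B3LYP-D3(BJ)/def2-SVP in the gas phase that comes to -35.7 kcal/mol. What does it cost the partners to reach the saddle point? The electronic distortion energy of partner B at B3LYP-D3(BJ)/def2-SVP in the gas phase, 6.6 kcal/mol, is smaller than that of partner A, 13.9 kcal/mol. The 13.9 kcal/mol of electronic energy to distort partner A, the 6.6 kcal/mol of electronic energy to distort partner B and the electronic interaction energy of -14.5 kcal/mol between them add up to the barrier of 6.0 kcal/mol in electronic energy above the separated molecules at B3LYP-D3(BJ)/def2-SVP in the gas phase. The final figure for the climb is a barrier in electronic energy above the separated molecules at ωB97M-V/def2-TZVP//B3LYP-D3(BJ)/def2-SVP in the gas phase that comes to 17.6 kcal/mol. The blind forecast of 13.5 kcal/mol for the barrier in electronic energy above the separated molecules at ωB97M-V/def2-TZVP//B3LYP-D3(BJ)/def2-SVP in the gas phase came out 4.1 kcal/mol too low.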